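Notes to self on one hydrogen shift, and on what "the barrier" of it means. The reaction as drawn: `CC(=O)C1(C(C)=O)CC[C:7](=[O+:4][O-:1])[CH2:2]C1>>CC(=O)C1(C(C)=O)CC[C:7]([O:4][OH:1])=[CH:2]C1`. On the left, C7 is a ring carbon double-bonded to O4, which carries the formal positive charge, and O4 is bonded to O1, which carries the formal negative charge. Next to C7 sits C2, a ring methylene, and H2 is one of its two hydrogens. The ring has six members, and the carbon opposite the carbonyl oxide carbon bears two acetyl groups. On the right, the former H2 sits on O1. So H2-O1 forms and H2-C2 breaks, while C2-C7 rises to a double bond and C7-O4 drops to a single bond.

The step drawn here, read from left to right, is a 1,4-shift of a hydrogen from the syn alkyl group of a carbonyl oxide to its end oxygen.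

How high is the climb to the saddle point, and what happens to that number when the kind of energy, the level or the medium changes? Convention for these notes: unless something else is named, an energy here is an electronic energy at ωB97M-V/def2-TZVP on geometries from B3LYP-D3(BJ)/def2-SVP in the gas phase and a barrier is counted from the reactant at its lowest located minimum. The starting point is a barrier that comes to 14.0 kcal/mol in electronic energy above the reactant at its lowest located minimum at ωB97M-V/def2-TZVP//B3LYP-D3(BJ)/def2-SVP in the gas phase.

Now the kinds of energy, one at a time. With zero-point energy included, the step has a barrier that comes to 11.3 kcal/mol in electronic energy with zero-point energy above the reactant at its lowest located minimum at ωB97M-V/def2-TZVP//B3LYP-D3(BJ)/def2-SVP in the gas phase. The enthalpy of activation is the heat-content difference between the saddle point and the reactant, with the zero-point, thermal and pressure-volume terms included. For this step the calculation has a barrier that comes to 11.0 kcal/mol in enthalpy above the reactant at its lowest located minimum at ωB97M-V/def2-TZVP//B3LYP-D3(BJ)/def2-SVP in the gas phase. Moving on to free energy, the step shows a barrier that comes to 12.0 kcal/mol in free energy (harmonic, 1 atm) above the reactant at its lowest located minimum at ωB97M-V/def2-TZVP//B3LYP-D3(BJ)/def2-SVP in the gas phase. Treating the low modes separately gives a barrier that comes to 11.8 kcal/mol in free energy (low modes after Grimme, 1 atm) above the reactant at its lowest located minimum at ωB97M-V/def2-TZVP//B3LYP-D3(BJ)/def2-SVP in the gas phase. The standard state is the final switch: one treatment carries a barrier that comes to 12.0 kcal/mol in free energy (harmonic, 1 M) above the reactant at its lowest located minimum at ωB97M-V/def2-TZVP//B3LYP-D3(BJ)/def2-SVP in the gas phase, the other a barrier that comes to 11.8 kcal/mol in free energy (low modes after Grimme, 1 M) above the reactant at its lowest located minimum at ωB97M-V/def2-TZVP//B3LYP-D3(BJ)/def2-SVP in the gas phase.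

Next, keep the geometries and swap the method. With the saddle point and the minima on both sides kept as optimised at B3LYP-D3(BJ)/def2-SVP, the barrier in electronic energy above the reactant at its lowest located minimum in the gas phase comes to 14.3 kcal/mol at B3LYP-D3(BJ)/def2-SVP, 17.0 kcal/mol at B3LYP/6-31G(d), 15.5 kcal/mol at M06-2X/6-311+G(d,p), 13.6 kcal/mol at PBE0-D3(BJ)/def2-TZVP and 14.0 kcal/mol at ωB97M-V/def2-TZVP. Set against the geometry's own level, going from B3LYP-D3(BJ)/def2-SVP to B3LYP/6-31G(d)//B3LYP-D3(BJ)/def2-SVP, in electronic energy in the gas phase, raises the barrier, counted from the reactant at its lowest located minimum, by 2.7 kcal/mol. In the same comparison, going from B3LYP-D3(BJ)/def2-SVP to M06-2X/6-311+G(d,p)//B3LYP-D3(BJ)/def2-SVP, in electronic energy in the gas phase, raises the barrier, counted from the reactant at its lowest located minimum, by 1.2 kcal/mol. The third comparison is this one: going from B3LYP-D3(BJ)/def2-SVP to PBE0-D3(BJ)/def2-TZVP//B3LYP-D3(BJ)/def2-SVP, in electronic energy in the gas phase, moves the barrier, counted from the reactant at its lowest located minimum, by 0.7 kcal/mol: the two values count as about the same.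

Then the medium. Starting with one continuum model, going from the gas phase to a conductor-like polarizable continuum model of acetonitrile at B3LYP-D3(BJ)/def2-SVP, in electronic energy, raises the barrier, counted from the reactant at its lowest located minimum, by 3.5 kcal/mol. For the second model of that solvent, going from the gas phase to the SMD (solvation model based on density) continuum model of acetonitrile at B3LYP-D3(BJ)/def2-SVP, in electronic energy, raises the barrier, counted from the reactant at its lowest located minimum, by 3.3 kcal/mol. The other solvent comes next: going from the gas phase to a conductor-like polarizable continuum model of toluene at B3LYP-D3(BJ)/def2-SVP, in electronic energy, raises the barrier, counted from the reactant at its lowest located minimum, by 1.8 kcal/mol. For its second model, going from the gas phase to the SMD (solvation model based on density) continuum model of toluene at B3LYP-D3(BJ)/def2-SVP, in electronic energy, raises the barrier, counted from the reactant at its lowest located minimum, by 1.4 kcal/mol.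

Where does the step lead? The step has a reaction energy of -19.5 kcal/mol in electronic energy between the minima at the two ends of the path at B3LYP-D3(BJ)/def2-SVP in the gas phase. The step shows a reaction energy of -22.2 kcal/mol in electronic energy between the minima at the two ends of the path at ωB97M-V/def2-TZVP//B3LYP-D3(BJ)/def2-SVP in the gas phase.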